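Which carbon of the triple bond ends up on oxygen when these two molecules meet? We put them on the board: `CCC/[C:1](C)=[S+:5]/[O-:2]` and `c1coc(C[C:8]#[CH:6])n1`. In the sulfur compound, C1 carries a methyl group and a propyl group and stands doubly bonded to S5, and S5 carries O2, with a formal positive charge on S5 and a formal negative charge on O2. In the other molecule the triple bond joins C6, which bears a hydrogen, to C8, which bears a methylene group, and that methylene is joined to a five-membered ring holding one oxygen and one nitrogen.

Let us look at the three atoms C1, S5 and O2. The two ends, C1 and O2, are the atoms that reach out to the triple bond, and S5 stays between them. Each end takes one carbon of the triple bond, so a five-membered ring closes, made of C1, S5, O2, C6 and C8. What stays open is which end takes which carbon, and we can draw two answers.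

One answer we draw like this: `CCC/[C:1](C)=[S+:5]/[O-:2].c1coc(C[C:8]#[CH:6])n1>>CCC[C@@:1]1(C)[S:5][O:2][C:8](Cc2ncco2)=[CH:6]1`. Here C1-C6 forms and O2-C8 forms, and C8, the substituted carbon, ends up on oxygen in `CCC[C@]1(C)C=C(Cc2ncco2)OS1`. We call that the substituted carbon at oxygen path. The other answer we draw like this: `CCC/[C:1](C)=[S+:5]/[O-:2].c1coc(C[C:8]#[CH:6])n1>>CCC[C@:1]1(C)[S:5][O:2][CH:6]=[C:8]1Cc1ncco1`. Here C1-C8 forms and O2-C6 forms, and C8 ends up on C1 in `CCC[C@:1]1(C)[S:5][O:2][CH:6]=[C:8]1Cc1ncco1`. We call that the substituted carbon at carbon path. Each path makes one new carbon-carbon bond and one new carbon-oxygen bond. On either path C1-S5 drops to a single bond, and the link between C6 and C8 is a double bond in the product.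

As we go through this, the charges are IAO charges and the bond orders are of Wiberg's kind, in the IAO basis, at B3LYP-D3(BJ)/def2-SVP. How far has each new bond come at each transition state? How high is each barrier? And in what do the two transition states differ?

We take the path with C8 on oxygen and stop at its saddle point, where the reacting atoms form a ring of five. Here C1-C6 stands at 37% of its change in bond order at the transition state of the substituted carbon at oxygen path, and O2-C8 stands at 25% of its change in bond order. We make the same stop on the rival path: C1-C8 stands at 31% of its change in bond order at the transition state of the substituted carbon at carbon path, and O2-C6 stands at 30% of its change in bond order. At the transition state of the substituted carbon at carbon path, C1-C8 and O2-C6 are about equally far along. On the position of each saddle point along its path, the transition state is early in both paths.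

Now the height of each saddle point. What follows is electronic energy at ωB97M-V/def2-TZVP on geometries from B3LYP-D3(BJ)/def2-SVP in the gas phase wherever nothing else is named, with each barrier counted from the separated molecules. Setting the two side by side, going from the substituted carbon at oxygen path to the substituted carbon at carbon path raises the barrier in electronic energy above the separated molecules at ωB97M-V/def2-TZVP//B3LYP-D3(BJ)/def2-SVP in the gas phase by 1.3 kcal/mol, from 22.8 kcal/mol to 24.1 kcal/mol. The substituted carbon at oxygen path is favoured over the substituted carbon at carbon path, of the paths computed. For comparison, the barrier in electronic energy above the separated molecules at B3LYP-D3(BJ)/def2-SVP in the gas phase on the substituted carbon at oxygen path, 12.9 kcal/mol, and that on the substituted carbon at carbon path, 13.4 kcal/mol, are about the same.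

Past the saddle point each path ends in its ring. The reaction energy in electronic energy between the separate, relaxed molecules of the two sides at ωB97M-V/def2-TZVP//B3LYP-D3(BJ)/def2-SVP in the gas phase on the substituted carbon at oxygen path, -51.0 kcal/mol, is lower than that on the substituted carbon at carbon path, -49.6 kcal/mol.

Now we go through the two transition states atom by atom. We begin with the atom that takes a carbon on both paths: the charge on C1 at the transition state of the substituted carbon at oxygen path, -0.08 e, and that at the transition state of the substituted carbon at carbon path, -0.09 e, are about the same. The two carbons of the triple bond come next, and the calculation has C6 with a charge of -0.25 e at the transition state of the substituted carbon at oxygen path beside C8 with a charge of 0.06 e. The rival path shows C8 with a charge of -0.11 e at the transition state of the substituted carbon at carbon path beside C6 with a charge of -0.12 e. That leaves the atom that takes the remaining carbon of the triple bond on each path: the charge on O2 at the transition state of the substituted carbon at carbon path, -0.69 e, is more positive than that at the transition state of the substituted carbon at oxygen path, -0.74 e. Does the charge on O2 at the transition state go along with the barrier in this pair?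

In this pair the lower barrier in electronic energy above the separated molecules at ωB97M-V/def2-TZVP//B3LYP-D3(BJ)/def2-SVP in the gas phase goes with the more negative charge on O2 at the transition state.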